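Two azides meet one alkene here. The alkene is `C/[CH:6]=[CH:1]\[N+](=O)[O-]`: C1 carries the nitro group and C6 carries the methyl group. The azide of the vinyl member is `C=CN=[N+]=[N-]`, and that of the allyl member is `C=CCN=[N+]=[N-]`. Drawn for the vinyl member, the reaction is `C=C[N:5]=[N+:9]=[N-:4].C/[CH:6]=[CH:1]\[N+](=O)[O-]>>C=C[N:5]1[N:9]=[N:4][C@@H:1]([N+](=O)[O-])[C@H:6]1C`. N5-C6 forms, N4-C1 forms, and C6-C1 and N5-N9 each drop to a single bond.

What is changed, and where does it sit? The group on N5 is the one change, and N5 is an atom that gains a bond. In the vinyl member the carbon on N5 is itself part of the carbon-carbon double bond. In the allyl member a methylene group stands between N5 and that double bond.

What does this change do to the barrier? The forecaster reasoned that the nitro group would make the azide's filled orbital acting on the alkene's empty one the main interaction. The forecaster thought the allyl group would be an ordinary alkyl substituent with a weak donating effect. It reasoned that the vinyl group would extend the azide's pi system and push its highest filled orbital upward. The forecaster judged that some of this conjugation would be lost as the ring forms. It concluded that this loss would be outweighed by the activation. The forecaster expected the vinyl member to have the lower barrier and guessed a size for the gap between the two.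

Energies are given in electronic energy at ωB97M-V/def2-TZVP//B3LYP-D3(BJ)/def2-SVP in the gas phase, unless something else is named, and a barrier is counted from the separated molecules. The direction of the effect: the blind forecast that the vinyl member would have the lower barrier does not hold: the barrier in electronic energy above the separated molecules at ωB97M-V/def2-TZVP//B3LYP-D3(BJ)/def2-SVP in the gas phase for the vinyl member, 18.5 kcal/mol, is higher than that for the allyl member, 16.3 kcal/mol. The blind forecast of 1.5 kcal/mol for the gap by which the vinyl member would lie below the other, both barriers taken in electronic energy above the separated molecules at ωB97M-V/def2-TZVP//B3LYP-D3(BJ)/def2-SVP in the gas phase, came out 3.7 kcal/mol too large.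

In the calculation, the barrier in electronic energy above the separated molecules at ωB97M-V/def2-TZVP//B3LYP-D3(BJ)/def2-SVP in the gas phase of the allyl member lies 2.2 kcal/mol below that of the vinyl member.

What do the two transition states look like? The change sits on N5. The bond to ask about is N5-C6, then N4-C1. The bond orders are of Wiberg's kind, in the IAO basis, at B3LYP-D3(BJ)/def2-SVP. Across the pair, the two members are about the same in the mean share of their change in bond order that the two forming bonds have made, the share of its change in bond order that N5-C6 has made and the share of its change in bond order that N4-C1 has made, all at the transition state. On the place of the saddle point along the path, the transition state is early in both members.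

How evenly do the two bonds change? The two transition states come to a synchronicity of 0.93 at the transition state of the vinyl member and a synchronicity of 0.88 at the transition state of the allyl member.

Where does the step end? The reaction energy in electronic energy between the separate, relaxed molecules of the two sides at ωB97M-V/def2-TZVP//B3LYP-D3(BJ)/def2-SVP in the gas phase for the vinyl member, -30.6 kcal/mol, and that for the allyl member, -30.7 kcal/mol, are about the same.

How does the pair look at the level of the geometries themselves? There, the barrier in electronic energy above the separated molecules at B3LYP-D3(BJ)/def2-SVP in the gas phase for the vinyl member, 12.8 kcal/mol, is higher than that for the allyl member, 9.5 kcal/mol.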